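`C[C:3](C)=[CH:4]Br.Fc1cc(F)cc([C:5](=[O:1])[O:6][OH:9])c1>>C[C:3]1(C)[C@H:4](Br)[O:9]1.Fc1cc(F)cc([C:5]([OH:1])=[O:6])c1`

`C[C:3](C)=[CH:4][N+](=O)[O-].Fc1cc(F)cc([C:5](=[O:1])[O:6][OH:9])c1>>C[C:3]1(C)[C@@H:4]([N+](=O)[O-])[O:9]1.Fc1cc(F)cc([C:5]([OH:1])=[O:6])c1`

As drawn, from left to right, either reaction is an epoxidation of an alkene by a peracid (the Prilezhaev reaction).

Same in both: the peracid and the carbon skeleton of the alkene. The peracid is a benzene ring with two fluorine substituents and a peroxy acid group. The ring is bonded to C5, C5 has a double bond to O1 and a single bond to O6, and O6 is bonded to O9, which carries H9. In the alkene, C3 is double-bonded to C4; C3 carries two methyl groups, and C4 carries one hydrogen and the group that varies.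

Bond changes, for both reactions: C3-O9 forms and C4-O9 forms, so O9 bridges the two alkene carbons, and C3-C4 drops to a single bond. O9-O6 breaks and O9-H9 breaks. H9-O1 forms, C5-O1 drops to a single bond, and O6-C5 rises to a double bond.

The one change: a bromine atom in the bromo member, a nitro group, bonded through its nitrogen, in the nitro member. That group sits directly on C4, a reacting atom that gains a bond to O9, and it is one atom away from C3.

The products are an epoxide, which is a three-membered ring of two carbons and one oxygen, and the difluorobenzoic acid left from the peracid. In the epoxide, C3 keeps both methyl groups, and C4 keeps its hydrogen and the bromine or the nitro group.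

Each structure is the one optimised at B3LYP-D3(BJ)/def2-SVP, whatever the level of its energy; the two barriers have the same kind of zero: the separated molecules; a gap is called only where it is larger than 1.0 kcal/mol; the numbers compared are electronic energies in the gas phase.

At B3LYP-D3(BJ)/def2-SVP the calculation gives 10.4 kcal/mol for the bromo member and 14.1 kcal/mol for the nitro member; between the two lies a gap of 3.7 kcal/mol, the bromo member being the lower.

The barriers at B3LYP-D3(BJ)/def2-TZVP are 12.3 kcal/mol for the bromo member and 16.3 kcal/mol for the nitro member: the bromo member has the lower barrier, by 4.0 kcal/mol.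

Going from B3LYP-D3(BJ)/def2-SVP to B3LYP-D3(BJ)/def2-TZVP, the barrier of the bromo member moves by +1.9 kcal/mol, that of the nitro member by +2.2 kcal/mol; the gap, the nitro member's barrier less the bromo member's, goes from +3.7 kcal/mol to +4.0 kcal/mol: a move of 0.3 kcal/mol.

For the 551 pairs counted in this class, which 404 reactions make up, the median size of a barrier's move is 1.8 kcal/mol, that of a gap's move 0.5 kcal/mol; 1.0 kcal/mol or less is the move of eight gaps in ten; where the gap is called at B3LYP-D3(BJ)/def2-SVP, in 390 pairs, the order holds at B3LYP-D3(BJ)/def2-TZVP in 355, turns in none and is too close to call in 35; the count takes in this pair too.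

For a further pair of this class, the estimate of the gap at B3LYP-D3(BJ)/def2-TZVP is the gap at B3LYP-D3(BJ)/def2-SVP, to within 1.0 kcal/mol in eight cases of ten; the barriers themselves move at least twice as far: 1.8 kcal/mol in the median against 0.5 kcal/mol; none of these numbers says how accurate either level is.

Here the gap moves by 0.3 kcal/mol, which is within the allowance of 1.0 kcal/mol; the bromo member has the lower barrier at B3LYP-D3(BJ)/def2-SVP and at B3LYP-D3(BJ)/def2-TZVP alike: the order holds.

How often such an estimate holds was counted on some computed cases of the class; for further cases it may hold less often.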